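`C[SiH:8](C)[C@H:2]1[CH:6]=[CH:9][CH:5]=[C:3]1C1CCC1`

Notes to self, reading the drawing carefully. The ring has five carbons: C2, C6, C9, C5 and C3. C2 is the one saturated ring atom; it carries one hydrogen and the dimethylsilyl group, bonded through Si8. Si8 itself holds two methyl groups and one hydrogen. C2 has two ring neighbours. On one side is C3, which bears the cyclobutyl group; on the other is C6, which bears a hydrogen. Double bonds are drawn between C6 and C9 and between C5 and C3, and C9 and C5 each carry one hydrogen.

The step as drawn: `C[SiH:8](C)[C@H:2]1[CH:6]=[CH:9][CH:5]=[C:3]1C1CCC1>>C[SiH:8](C)[C@@H:6]1[CH:2]=[C:3](C2CCC2)[CH:5]=[CH:9]1`. As drawn, from left to right, this step is a [1,5]-sigmatropic shift of a silyl group around a cyclopentadiene ring.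

Reading the two sides against each other, Si8 leaves C2 and ends up on C6, the neighbour without the cyclobutyl group. So Si8-C6 forms and Si8-C2 breaks. The ring bonds are redrawn as well: C2-C3 rises to a double bond, C9-C5 rises to a double bond, C6-C9 drops to a single bond and C5-C3 drops to a single bond. On the right-hand side C6 holds Si8 and one hydrogen, and C2 holds one hydrogen. The cyclobutyl group stands on C3 on both sides, and the two methyl groups and the hydrogen stand on Si8 on both sides.

Two conventions for everything that comes next. Barriers are counted from the minimum at the reactant end of the path; unless something else is named they are given in electronic energy, in the gas phase, at B3LYP-D3(BJ)/def2-SVP. Also, by bond order is meant the Wiberg bond order in the IAO basis, by charge the IAO charge. The path runs in one stage.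

Now along the path, watching Si8 and its two ring partners, C6 and C2. 25% into the stretch of the path in which the bonds change, the electronic energy at B3LYP-D3(BJ)/def2-SVP in the gas phase stands at 10.1 kcal/mol above the minimum at the reactant end of the path; Si8-C6 is 2.37 Å long (bond order 0.17), Si8-C2 is 2.03 Å long (0.64).

Where does the transition state lie? The transition state lies at 44% of the stretch of the path in which the bonds change. How far have the bond changes come there? Judged by how far the bond changes have come, the transition state is central. How high is that point? The calculation gives a barrier of 14.2 kcal/mol in electronic energy above the minimum at the reactant end of the path at B3LYP-D3(BJ)/def2-SVP in the gas phase. Right beside it stands a barrier of 12.6 kcal/mol in electronic energy above the minimum at the reactant end of the path at ωB97M-V/def2-TZVP//B3LYP-D3(BJ)/def2-SVP in the gas phase.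

Back to Si8-C6 and Si8-C2, on the other side of the top. 100% into the stretch of the path in which the bonds change, the electronic energy at B3LYP-D3(BJ)/def2-SVP in the gas phase stands at 4.7 kcal/mol above the minimum at the reactant end of the path; Si8-C6 is 1.96 Å long (bond order 0.74), Si8-C2 is 2.61 Å long (0.07). The point at 100% of that stretch is not the path's end: its energy stands 4.9 kcal/mol above the minimum at the product end of the path. The step as a whole has a reaction energy in electronic energy between the minima at the two ends of the path at B3LYP-D3(BJ)/def2-SVP in the gas phase that comes to -0.2 kcal/mol.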